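The problem as it is set: dihydrogen adds to an open chain that carries an imine at one side of an ether oxygen and an enamine at the other, `[H]/[N:4]=[CH:1]/O/[CH:7]=[C:8](/C)N.[H][H]>>C[CH:8](N)[CH:7]1O[CH:1]1[NH2:4]`. How high is the barrier, and what is the reaction energy? The convention for the answer is this: unless something else is named, an energy here is an electronic energy at B3LYP-D3/TZVP in the gas phase, and a barrier is counted from the separate reactants, each as the data set optimised it on its own. The energies are the RGD1 data set's own, at B3LYP-D3/TZVP; the set assigned the saddle point to this reaction with a trained classifier and reports no path followed from it at a DFT level; bond orders and charges are ours, at B3LYP-D3(BJ)/def2-SVP on the data set's geometries.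

Begin with the drawn structures. The chain reactant `[H]/[N:4]=[CH:1]/O/[CH:7]=[C:8](/C)N` has a double bond between N4 and C1 and a double bond between C7 and C8, and the oxygen sits between C1 and C7. The product `C[CH:8](N)[CH:7]1O[CH:1]1[NH2:4]` is one molecule with a three-membered ring made of C1, the oxygen and C7. Three bonds have to be made. C8-Ha forms, N4-Hb forms, and C7-C1 forms, which closes the small ring. One bond is given up: Ha-Hb breaks. The two double bonds pay for this. C1-N4 drops to a single bond, and C7-C8 drops to a single bond. The reacting atoms N4, C1, C7, C8, Ha and Hb make a ring of six atoms at the transition state.

Which questions does a solver have to settle? How high the barrier is, how stretched the dihydrogen is at the saddle point, and how close Hb has come to nitrogen.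

The forecaster reasoned that the two double bonds, kept apart by the oxygen, would have to bend toward each other. It thought that the nascent three-membered ring would cost energy as well. The forecaster argued that dihydrogen should be stretched substantially before nitrogen and carbon could take its atoms. It expected the nitrogen-bearing ends of the chain to polarise the dihydrogen, with Hb proton-like and Ha hydride-like, and it thought that this would help without making the step easy. From this the forecaster expected a barrier beyond thermal reach, a dihydrogen bond already well broken, and a partly made bond from nitrogen to Hb.

For the height, the calculation gives a barrier of 49.3 kcal/mol in electronic energy at B3LYP-D3/TZVP in the gas phase (above the separate reactants, each as the data set optimised it on its own). On that point, the blind forecast of 60.0 kcal/mol for the barrier in electronic energy at B3LYP-D3/TZVP in the gas phase (above the separate reactants, each as the data set optimised it on its own) came out 10.7 kcal/mol too high.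

Next the geometry of the six-atom ring. The calculation gives 1.80 Å for C8-Ha and 1.46 Å for N4-Hb and 1.66 Å for C7-C1 and 0.90 Å for Ha-Hb at the transition state. On the dihydrogen bond, the forecast of 1.10 Å for Ha-Hb came out 0.20 Å too long. On the bond to nitrogen, the forecast of 1.35 Å for N4-Hb came out 0.11 Å too short, which counts as a hit.

How far has each bond come? A word on the measures: the bond orders are of Wiberg's kind, in the IAO basis and the charges are IAO charges, at B3LYP-D3(BJ)/def2-SVP on the data set's geometries. For the ring-closing bond, C7-C1 stands at 67% of its change in bond order at the transition state, and for the dihydrogen, Ha-Hb stands at 41% of its change in bond order. For the two new bonds to hydrogen, N4-Hb stands at 38% of its change in bond order, and C8-Ha stands at 25% of its change in bond order. Comparing the carbon-carbon bond with the others: C7-C1 is further along than N4-Hb at the transition state, and at the transition state, C8-Ha is less advanced than C7-C1. As a whole, the four forming and breaking bonds have made 43% of their change in bond order on average at the transition state, and the saddle point is central. The evenness of the changes comes out as a synchronicity of 0.81 at the transition state.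

Is the dihydrogen polarised at the saddle point? The calculation finds Ha with a charge of -0.13 e at the transition state and Hb with a charge of 0.10 e.

What remains is the balance between the two sides. The calculation gives a reaction energy of -13.0 kcal/mol in electronic energy at B3LYP-D3/TZVP in the gas phase (between the molecules of the two sides, each as the data set optimised it on its own). For the way back, it gives a 62.3 kcal/mol reverse barrier in electronic energy at B3LYP-D3/TZVP in the gas phase (above the product as the data set optimised it on its own).

The answer: a barrier of 49.3 kcal/mol in electronic energy at B3LYP-D3/TZVP in the gas phase (above the separate reactants, each as the data set optimised it on its own); a reaction energy of -13.0 kcal/mol in electronic energy at B3LYP-D3/TZVP in the gas phase (between the molecules of the two sides, each as the data set optimised it on its own).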